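The bonds to be made and broken in `C=[C:5]([N:6]=[CH2:1])[C:4]1(N)C[CH:9]1C>>C=[C:5]=[N:6][CH3:1].C[C:9]1=[C:4](N)C1` are these: C1-H9 forms, C9-H9 breaks and C4-C5 breaks. The reactant `[CH2:1]=[N:6][C:5](=C)[C:4]1(N)C[CH:9]1C` holds a three-membered ring. C4 is a member of that ring and bears an amino group; C9, its neighbour in the ring, bears a methyl group and H9, and the third ring atom is an unlabelled methylene carbon. Outside the ring, C4 is bonded to C5, which carries a terminal methylene group through a double bond and is joined to N6 by a single bond. N6 in turn is doubly bonded to C1. The products are `C=[C:5]=[N:6][CH3:1]`, in which the former H9 sits on C1, and `C[C:9]1=[C:4](N)C1`, which keeps the ring. Three further changes can be read off the two sides of the reaction: C4-C9 rises to a double bond, N6-C5 rises to a double bond and C1-N6 drops to a single bond. The terminal methylene group stays on C5, the amino group stays on C4 and the methyl group stays on C9. H9 has to pass from C9 to C1, and at the transition state the reacting atoms C1, N6, C5, C4, C9 and H9 form a ring of six atoms.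

The structures leave three questions open. Where along the path does the transition state lie? How high is it? Do C1-H9, C9-H9 and C4-C5 change together or one after the other?

As to the conventions, energies are given in electronic energy at B3LYP-D3(BJ)/def2-SVP in the gas phase, unless something else is named, and a barrier is counted from the minimum at the reactant end of the path. Further, bond orders are Wiberg bond orders in the IAO basis.

One stop on the path puts H9 between C9 and C1 and asks what still holds C4 to C5: 50% into the stretch of the path in which the bonds change, the electronic energy at B3LYP-D3(BJ)/def2-SVP in the gas phase stands at 64.4 kcal/mol above the minimum at the reactant end of the path; C1-H9 is 1.39 Å long (bond order 0.41), C9-H9 is 1.35 Å long (0.52), C4-C5 is 2.15 Å long (0.43).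

Next comes the saddle point itself. The transition state lies at 57% of the stretch of the path in which the bonds change, and judged by how far the bond changes have come, the transition state is late. The path runs in one stage. The climb to this saddle point comes out as a barrier of 66.8 kcal/mol in electronic energy above the minimum at the reactant end of the path at B3LYP-D3(BJ)/def2-SVP in the gas phase. Beside that stands a barrier of 75.5 kcal/mol in electronic energy above the minimum at the reactant end of the path at ωB97M-V/def2-TZVP//B3LYP-D3(BJ)/def2-SVP in the gas phase.

What of the three bonds at this saddle point? At the transition state, C1-H9, C9-H9 and C4-C5 are about equally far along. For each bond on its own, C4-C5 is half changed at 46% of the stretch of the path in which the bonds change, C1-H9 is half changed at 52% of that stretch, and C9-H9 is half changed at 52% of that stretch.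

The remaining look goes past the saddle point, to H9 on the side of C1 and to the gap between C4 and C5: 76% into the stretch of the path in which the bonds change, the electronic energy at B3LYP-D3(BJ)/def2-SVP in the gas phase stands at 62.3 kcal/mol above the minimum at the reactant end of the path; C1-H9 is 1.14 Å long (bond order 0.82), C9-H9 is 1.80 Å long (0.11), C4-C5 is 2.41 Å long (0.12).

The point at 76% of that stretch is not the path's end: its energy stands 18.3 kcal/mol above the minimum at the product end of the path. The calculation gives a reaction energy of 44.0 kcal/mol in electronic energy between the minima at the two ends of the path at B3LYP-D3(BJ)/def2-SVP in the gas phase.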